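Two bonds have to be made in `COC(=O)[N-:7]/[N+:5](C)=[N:4]/C.N#CC[CH:2]=[CH2:6]>>COC(=O)[N:7]1[N:5](C)[N:4](C)[C@@H:2](CC#N)[CH2:6]1`: N4-C2 and N7-C6. C2-C6 drops to a single bond, and N4-N5 drops to a single bond. C2 carries the cyanomethyl group and C6 is the methylene end of the alkene. N4 and N5 each carry a methyl group, and N7 carries the ester group. The formal charges stand on N5, positive, and on N7, negative. In the drawn product N7, N5, N4, C2 and C6 make up a ring of five atoms. As drawn, from left to right, this step is a 1,3-dipolar cycloaddition of an azimine to an alkene.

Where was the saddle point of this step located? It and the minima on both sides were optimised at B3LYP-D3(BJ)/def2-SVP, in the gas phase, and every other level named below is a single point on those structures. At the saddle point the reacting atoms form a ring of five atoms, and the shape is exo.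

Two questions are open. How high does this saddle point stand, and how far does that number differ from level to level? Barriers are counted from the separated molecules; unless something else is named they are given in electronic energy, in the gas phase, at B3LYP-D3(BJ)/def2-SVP. The calculation gives a 0.6 kcal/mol barrier in electronic energy above the separated molecules at B3LYP-D3(BJ)/def2-SVP in the gas phase for this step.

The two partners also form a complex on the way in. How high is the barrier from there? The step now has a 13.1 kcal/mol barrier in electronic energy above the complex of the two partners at B3LYP-D3(BJ)/def2-SVP in the gas phase. Counted from the complex of the two partners the barrier in electronic energy at B3LYP-D3(BJ)/def2-SVP in the gas phase is 12.5 kcal/mol higher than counted from the separated molecules. One caution: in a basis of this size each partner borrows the other's basis functions once the two are close, which lowers the complex and the transition state by a few kcal/mol against the separated molecules (basis-set superposition).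

What about the other end of the step, with the ring closed? Here the computed step comes with a reaction energy in electronic energy between the separate, relaxed molecules of the two sides at B3LYP-D3(BJ)/def2-SVP in the gas phase that comes to -44.1 kcal/mol.

Next comes another level, as a single point. What barrier and what reaction energy belong to it? For the saddle point the calculation has a 4.2 kcal/mol barrier in electronic energy above the separated molecules at M06-2X/6-311+G(d,p)//B3LYP-D3(BJ)/def2-SVP in the gas phase. The closed ring comes with a reaction energy in electronic energy between the separate, relaxed molecules of the two sides at M06-2X/6-311+G(d,p)//B3LYP-D3(BJ)/def2-SVP in the gas phase that comes to -47.3 kcal/mol. In electronic energy in the gas phase, the change from B3LYP-D3(BJ)/def2-SVP to M06-2X/6-311+G(d,p)//B3LYP-D3(BJ)/def2-SVP raises the barrier, counted from the separated molecules, by 3.7 kcal/mol.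

The last level is again a single point, and the same two questions go to it. The saddle point now stands at a 7.2 kcal/mol barrier in electronic energy above the separated molecules at ωB97M-V/def2-TZVP//B3LYP-D3(BJ)/def2-SVP in the gas phase. For the closed ring there is a reaction energy in electronic energy between the separate, relaxed molecules of the two sides at ωB97M-V/def2-TZVP//B3LYP-D3(BJ)/def2-SVP in the gas phase that comes to -44.4 kcal/mol. In electronic energy in the gas phase, the change from B3LYP-D3(BJ)/def2-SVP to ωB97M-V/def2-TZVP//B3LYP-D3(BJ)/def2-SVP raises the barrier, counted from the separated molecules, by 6.7 kcal/mol.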